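I start with the drawing: `C[CH2:3][N:9](O)[CH:7]=[O:2]>>C[CH2:3][O:2]/[CH:7]=[N:9]/O`. On the left, N9 carries three groups: an ethyl group joined through its methylene carbon C3, a hydroxy group, and the formyl carbon C7, which holds O2 in a double bond. On the right, the ethyl group sits on O2, C7 and N9 share the double bond, and the hydroxy group is still on N9. The methyl end of the ethyl group takes no part. So the ethyl group passes from nitrogen to oxygen.

I write down the changes. C3-O2 forms. C3-N9 breaks. N9-C7 rises to a double bond. C7-O2 drops to a single bond. At the saddle point the reacting atoms form a ring of four atoms. I take that saddle point and the minima on both sides as B3LYP-D3(BJ)/def2-SVP optimised them. Every other level is a single point on those structures.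

Now I have my questions. How high is this saddle point above the reactant end? What does each of the other levels give for it? How far apart do the numbers lie?

I need a convention before any energy. Unless something else is named, an energy here is an electronic energy at B3LYP-D3(BJ)/def2-SVP in the gas phase, and a barrier is counted from the minimum at the reactant end of the path. The calculation gives a barrier in electronic energy above the minimum at the reactant end of the path at B3LYP-D3(BJ)/def2-SVP in the gas phase that comes to 69.1 kcal/mol. The first single point yields a barrier in electronic energy above the minimum at the reactant end of the path at B3LYP/def2-SVP//B3LYP-D3(BJ)/def2-SVP in the gas phase that comes to 69.2 kcal/mol. The second single point delivers a barrier in electronic energy above the minimum at the reactant end of the path at M06-2X/def2-TZVP//B3LYP-D3(BJ)/def2-SVP in the gas phase that comes to 74.8 kcal/mol. The third brings a barrier in electronic energy above the minimum at the reactant end of the path at ωB97M-V/def2-TZVP//B3LYP-D3(BJ)/def2-SVP in the gas phase that comes to 71.3 kcal/mol.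

I turn to the two ends of the path. The step as a whole carries a 14.2 kcal/mol reaction energy in electronic energy between the minima at the two ends of the path at B3LYP-D3(BJ)/def2-SVP in the gas phase. The first single point yields a 13.5 kcal/mol reaction energy in electronic energy between the minima at the two ends of the path at B3LYP/def2-SVP//B3LYP-D3(BJ)/def2-SVP in the gas phase. The second delivers an 11.5 kcal/mol reaction energy in electronic energy between the minima at the two ends of the path at M06-2X/def2-TZVP//B3LYP-D3(BJ)/def2-SVP in the gas phase. The third brings a 12.4 kcal/mol reaction energy in electronic energy between the minima at the two ends of the path at ωB97M-V/def2-TZVP//B3LYP-D3(BJ)/def2-SVP in the gas phase.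

Now the shifts in the barrier against the geometry's own level, in the same order. Going from B3LYP-D3(BJ)/def2-SVP to B3LYP/def2-SVP//B3LYP-D3(BJ)/def2-SVP, in electronic energy in the gas phase, moves the barrier, counted from the minimum at the reactant end of the path, by 0.1 kcal/mol, which counts as about the same. Next, going from B3LYP-D3(BJ)/def2-SVP to M06-2X/def2-TZVP//B3LYP-D3(BJ)/def2-SVP, in electronic energy in the gas phase, raises the barrier, counted from the minimum at the reactant end of the path, by 5.7 kcal/mol. Last, going from B3LYP-D3(BJ)/def2-SVP to ωB97M-V/def2-TZVP//B3LYP-D3(BJ)/def2-SVP, in electronic energy in the gas phase, raises the barrier, counted from the minimum at the reactant end of the path, by 2.2 kcal/mol.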